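`C=C/[CH:4]=[CH:9]\[CH:8]=[CH:7]/[CH2:2]c1ccc(F)cc1>>C=C[CH2:4]/[CH:9]=[CH:8]\[CH:7]=[CH:2]\c1ccc(F)cc1`

`C=C/[CH:4]=[CH:9]\[CH:8]=[CH:7]/[CH2:2]C(OC)OC>>C=C[CH2:4]/[CH:9]=[CH:8]\[CH:7]=[CH:2]\C(OC)OC`

As drawn, from left to right, either reaction is a [1,5]-sigmatropic hydrogen shift.

The two reactants differ in the group on C2: a benzene ring with fluorine opposite its point of attachment in the 4-fluorophenyl member, and a carbon bearing one hydrogen and two methoxy groups in the dimethoxymethyl member. The rest of each molecule is the same open chain of seven carbon atoms with three conjugated double bonds. From the methylene end it runs through a vinyl group to C4, then C9, C8, C7 and C2. C2 is the saturated end of the chain and carries two hydrogens, one of them H2. In both reactions the H2-C4 bond forms and the H2-C2 bond breaks. C2-C7 rises to a double bond, and C8-C9 rises to a double bond. C7-C8 drops to a single bond, and C9-C4 drops to a single bond. The varied group thus stands directly on a reacting atom, the one that gives up H2. Each product has a saturated C4 bearing the former H2, a second hydrogen and the vinyl group, joined to a conjugated diene that runs from C9 to C2, with the varied group on C2.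

A barrier means, for both members, the height above the reactant at its lowest located minimum; all barriers here are electronic energies from one level, B3LYP-D3(BJ)/def2-SVP; a gap is called only where it is larger than 1.0 kcal/mol; both media use one set of geometries, optimised in the gas phase.

The barriers in the gas phase are 35.9 kcal/mol for the 4-fluorophenyl member and 39.3 kcal/mol for the dimethoxymethyl member; between the two lies a gap of 3.4 kcal/mol, the 4-fluorophenyl member being the lower.

In a conductor-like polarizable continuum model of toluene the barrier is 36.4 kcal/mol for the 4-fluorophenyl member and 39.8 kcal/mol for the dimethoxymethyl member; between the two lies a gap of 3.4 kcal/mol, the 4-fluorophenyl member being the lower.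

From the gas phase to the conductor-like model of toluene the 4-fluorophenyl member's barrier moves by +0.5 kcal/mol and the dimethoxymethyl member's by +0.5 kcal/mol: taken as the dimethoxymethyl member's barrier less the 4-fluorophenyl member's, the gap is +3.4 kcal/mol before the change and after, the same to the tenth.

Taking the counted pairs of the class together, 155 pairs of 114 reactions, the same change of medium moves a barrier by 0.2 kcal/mol in the median and a pair's gap by 0.1 kcal/mol, sizes without sign; eight of ten gaps move by 0.3 kcal/mol or less; where the gap is called in the gas phase, in 61 pairs, the order holds in the conductor-like model of toluene in 59, turns in none and is too close to call in 2; this pair is among those counted.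

If a further pair of this class is in question, the gap in the conductor-like model of toluene is usually found within 0.3 kcal/mol of the gap in the gas phase; against a gap's 0.1 kcal/mol, a barrier's own median move is 0.2 kcal/mol: twice as much or more; how true the continuum model is lies outside these numbers.

With 0.0 kcal/mol, the move of this pair's gap lies within the allowance of 0.3 kcal/mol; the order of the two holds, with the 4-fluorophenyl member the lower in the gas phase as in the conductor-like model of toluene.

How often such an estimate holds was counted on some computed cases of the class; for further cases it may hold less often.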